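`COC(=O)C[C:7]#[N+:6][S-:8].C=CC[CH:1]=[CH2:9]`

Both reactions start from one and the same molecule, `COC(=O)C[C:7]#[N+:6][S-:8]`. In it, C7 carries a side chain that ends in the ester group. C7 is triple-bonded to N6, and N6 is joined to S8, with a formal positive charge on N6 and a formal negative charge on S8. That molecule meets a carbon-carbon double bond, C9-C1, in which C9 is a terminal methylene carbon.

What happens at these atoms is also common to both. For the allyl member the step is drawn as `COC(=O)C[C:7]#[N+:6][S-:8].C=CC[CH:1]=[CH2:9]>>C=CC[C@@H:1]1[S:8][N:6]=[C:7](CC(=O)OC)[CH2:9]1`, and for the methyl member as `COC(=O)C[C:7]#[N+:6][S-:8].C[CH:1]=[CH2:9]>>COC(=O)C[C:7]1=[N:6][S:8][C@H:1](C)[CH2:9]1`. C7-C9 forms and S8-C1 forms. C9-C1 drops to a single bond, and C7-N6 is drawn as a double bond in the product. The product `C=CC[C@H]1CC(CC(=O)OC)=NS1` holds a five-membered ring, and so does `COC(=O)CC1=NS[C@H](C)C1`.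

What, then, differs? One group does. The partner `C=CC[CH:1]=[CH2:9]` has an allyl group on C1, and the partner `[CH2:9]=[CH:1]C` has a methyl group there. C1 gains a bond in this step, so the change sits directly on a reacting atom. The allyl group also brings a second carbon-carbon double bond, which stays as drawn in the product.

Two questions are open. What does the group on C1 do to the barrier? And what do the two transition states look like, side by side?

The barrier comes up now, and with it the convention for all energies: the level is ωB97M-V/def2-TZVP//B3LYP-D3(BJ)/def2-SVP in the gas phase and the energies are given in electronic energy, unless something else is named; a barrier is counted from the separated molecules. For the change on C1, the calculation reports that from the methyl member to the allyl member the barrier in electronic energy above the separated molecules at ωB97M-V/def2-TZVP//B3LYP-D3(BJ)/def2-SVP in the gas phase goes down by 3.2 kcal/mol, from 9.2 kcal/mol to 6.0 kcal/mol.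

Now the transition states. The group stands on C1. The next bond to ask about is S8-C1, then C7-C9 at the other end of the double bond. How far has each come in each member, and how evenly do they change? Bond orders are Wiberg bond orders in the IAO basis, at B3LYP-D3(BJ)/def2-SVP. On the position along the path, the transition state is early in both members. Bond by bond, the two members are about the same in the mean share of their change in bond order that the two forming bonds have made, the share of its change in bond order that C7-C9 has made, the share of its change in bond order that S8-C1 has made and the synchronicity, all at the transition state.

Where does each step end? Each closes its ring and keeps its own group on C1. For these endpoints, the computed result is that the reaction energy in electronic energy between the separate, relaxed molecules of the two sides at ωB97M-V/def2-TZVP//B3LYP-D3(BJ)/def2-SVP in the gas phase for the allyl member, -57.8 kcal/mol, is lower than that for the methyl member, -55.9 kcal/mol.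

A last question remains: how do the two barriers look at the level used for the geometries? There, in the calculation, the barrier in electronic energy above the separated molecules at B3LYP-D3(BJ)/def2-SVP in the gas phase for the methyl member, 4.7 kcal/mol, is higher than that for the allyl member, -0.2 kcal/mol.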